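Start with the groups. In `C[N-:7][N+:4]#[C:3]c1ccc(F)cc1`, C3 carries a fluorophenyl ring and N7 carries a methyl group, with N4 between them. In `C[C:8]#[C:5]C=O`, C5 carries an aldehyde group and C8 a methyl group, and these two carbons are joined by a triple bond. The whole change reads `C[N-:7][N+:4]#[C:3]c1ccc(F)cc1.C[C:8]#[C:5]C=O>>C[n:7]1[n:4][c:3](-c2ccc(F)cc2)[c:5](C=O)[c:8]1C`. C3-C5 and N7-C8 are the two new bonds, and N7, N4, C3, C5 and C8 make up the five-membered ring of `Cc1c(C=O)c(-c2ccc(F)cc2)nn1C`. The step drawn here, read from left to right, is a 1,3-dipolar cycloaddition of a nitrile imine to an alkyne.

What would one expect of this pair from the structures alone? The forecaster reasoned that a high-energy dipole would meet an activated alkyne readily. It expected the aldehyde on C5 to speed the approach. The two methyl groups should hold the approach back a little, and the aryl ring on C3 should do the same. Turning a high-energy dipole and a triple bond into a pyrazole ring should release energy.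

How high is the climb to the saddle point? The setting, unless another is named: electronic energy, ωB97M-V/def2-TZVP//B3LYP-D3(BJ)/def2-SVP, the gas phase, with a barrier measured from the separated molecules. The calculation gives a barrier of 3.8 kcal/mol above the separated molecules, in electronic energy at ωB97M-V/def2-TZVP//B3LYP-D3(BJ)/def2-SVP in the gas phase. The blind forecast of 11.0 kcal/mol for the barrier in electronic energy above the separated molecules at ωB97M-V/def2-TZVP//B3LYP-D3(BJ)/def2-SVP in the gas phase proved 7.2 kcal/mol too high.

Does that figure survive a change in the kind of energy? Adding the vibrational ground state brings a barrier of 4.9 kcal/mol above the separated molecules, in electronic energy with zero-point energy at ωB97M-V/def2-TZVP//B3LYP-D3(BJ)/def2-SVP in the gas phase. Next comes a barrier of 4.3 kcal/mol above the separated molecules, in enthalpy at ωB97M-V/def2-TZVP//B3LYP-D3(BJ)/def2-SVP in the gas phase. The free energy of activation is the difference in free energy between the saddle point and the starting molecules, the quantity that enters the rate of a step. The harmonic treatment yields a barrier of 18.5 kcal/mol above the separated molecules, in free energy (harmonic, 1 atm) at ωB97M-V/def2-TZVP//B3LYP-D3(BJ)/def2-SVP in the gas phase. The treatment of the low modes enters with a barrier of 18.6 kcal/mol above the separated molecules, in free energy (low modes after Grimme, 1 atm) at ωB97M-V/def2-TZVP//B3LYP-D3(BJ)/def2-SVP in the gas phase. The standard state is the remaining choice, and it brings a barrier of 16.6 kcal/mol above the separated molecules, in free energy (harmonic, 1 M) at ωB97M-V/def2-TZVP//B3LYP-D3(BJ)/def2-SVP in the gas phase. Its counterpart is a barrier of 16.7 kcal/mol above the separated molecules, in free energy (low modes after Grimme, 1 M) at ωB97M-V/def2-TZVP//B3LYP-D3(BJ)/def2-SVP in the gas phase.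

Where does the count begin? The separated molecules are one zero, and the complex of the two partners is another. From the complex, the same saddle point stands at a barrier of 9.7 kcal/mol above the complex of the two partners, in electronic energy at ωB97M-V/def2-TZVP//B3LYP-D3(BJ)/def2-SVP in the gas phase. Its free-energy counterpart is a barrier of 11.0 kcal/mol above the complex of the two partners, in free energy (low modes after Grimme, 1 atm) at ωB97M-V/def2-TZVP//B3LYP-D3(BJ)/def2-SVP in the gas phase.

Where does the step lead? The two sides differ by a -118.8 kcal/mol reaction energy between the separate, relaxed molecules of the two sides, in electronic energy at ωB97M-V/def2-TZVP//B3LYP-D3(BJ)/def2-SVP in the gas phase. The blind forecast of -73.0 kcal/mol for the reaction energy in electronic energy between the separate, relaxed molecules of the two sides at ωB97M-V/def2-TZVP//B3LYP-D3(BJ)/def2-SVP in the gas phase proved 45.8 kcal/mol too high. The path has a -110.2 kcal/mol reaction energy between the minima at the two ends of the path, in electronic energy at ωB97M-V/def2-TZVP//B3LYP-D3(BJ)/def2-SVP in the gas phase. The geometry method gives a -107.0 kcal/mol reaction energy between the minima at the two ends of the path, in electronic energy at B3LYP-D3(BJ)/def2-SVP in the gas phase.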